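The question is how the step `C[SiH:3](C)[CH2:5][C:2](c1ccccn1)=[O:6]>>C[SiH:3](C)[O:6][C:2](c1ccccn1)=[CH2:5]` runs from left to right: which bonds change, where the transition state lies and how high the barrier is.

Si3 carries two methyl groups and one hydrogen, and its fourth bond goes to the methylene carbon C5. C5 is joined to C2, the carbonyl carbon, which holds the double-bonded oxygen O6 and a pyridine ring attached through the ring carbon next to the ring nitrogen. In the drawn product Si3 stands on O6, and C5 has become a terminal methylene end. Si3-O6 forms and Si3-C5 breaks, while C2-O6 drops to a single bond and C5-C2 rises to a double bond. As drawn, from left to right, this step is a 1,3-shift of a silyl group from carbon to oxygen.

The forecaster judged that the small groups on Si3 would allow silicon a five-coordinate arrangement, but it expected the cyclic arrangement to carry a cost in activation. The forecaster expected silicon to take up O6 before letting go of C5, so that Si3-O6 would change ahead of Si3-C5. The forecaster reasoned that the strong bond from silicon to oxygen would make the step exothermic, and it concluded that the transition state would lie early. It also expected a single smooth stage through one transition state.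

The answer now follows the path from the reactant end. Unless something else is named, an energy here is an electronic energy at B3LYP-D3(BJ)/def2-SVP in the gas phase, and a barrier is counted from the minimum at the reactant end of the path. Charges are IAO charges and bond orders are Wiberg bond orders in the IAO basis.

The bonds to watch are Si3-O6 and Si3-C5, and 50% into the stretch of the path in which the bonds change, the electronic energy at B3LYP-D3(BJ)/def2-SVP in the gas phase stands at 35.5 kcal/mol above the minimum at the reactant end of the path; Si3-O6 is 1.99 Å long (bond order 0.38), Si3-C5 is 2.25 Å long (0.43).

Where does the transition state lie? The transition state lies at 54% of the stretch of the path in which the bonds change. The blind forecast that the transition state would be early does not hold: judged by how far the bond changes have come at the transition state, 54% on average (under 40% early, over 60% late), the transition state is central; the per cent of the stretch says where it lies on the way, which is another measure.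

How high is the barrier? The calculation gives a barrier in electronic energy above the minimum at the reactant end of the path at ωB97M-V/def2-TZVP//B3LYP-D3(BJ)/def2-SVP in the gas phase that comes to 32.0 kcal/mol. Beside it stands a barrier in electronic energy above the minimum at the reactant end of the path at B3LYP-D3(BJ)/def2-SVP in the gas phase that comes to 35.8 kcal/mol. The blind forecast of 26.0 kcal/mol for the barrier in electronic energy above the minimum at the reactant end of the path at B3LYP-D3(BJ)/def2-SVP in the gas phase was 9.8 kcal/mol too low.

Do the two bonds at silicon change together or one after the other? Si3-O6 reaches half of its change at 51% of the stretch of the path in which the bonds change, and Si3-C5 reaches half of its change at 51% of that stretch. Si3-C5 and Si3-O6 are about equally far along at the transition state. The blind forecast that Si3-O6 would change before Si3-C5 along the path stays open: the calculation does not settle it. As to the shape of the path, the forecast that the path would run in one stage holds: the path has a single stage.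

Beyond the barrier, Si3 is again the atom to look at, and 97% into the stretch of the path in which the bonds change, the electronic energy at B3LYP-D3(BJ)/def2-SVP in the gas phase stands at 17.0 kcal/mol above the minimum at the reactant end of the path; Si3-O6 is 1.76 Å long (bond order 0.69), Si3-C5 is 2.74 Å long (0.04).

The point at 97% of that stretch is not the path's end: its energy stands 23.7 kcal/mol above the minimum at the product end of the path. The whole step carries a reaction energy of -6.7 kcal/mol in electronic energy between the minima at the two ends of the path at B3LYP-D3(BJ)/def2-SVP in the gas phase.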